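Begin at the reactant end of the path, before any bond has started to change. Two molecules lie there, `[BH3-][NH2+]Cc1ccccc1` and `CC=O`, and the step that joins them to its products is drawn as `c1ccc(C[NH2+:9][BH3-:3])cc1.C[CH:1]=[O:4]>>c1ccc(C[NH:9][BH2:3])cc1.C[CH2:1][OH:4]`.

The step drawn here, read from left to right, is a transfer of two hydrogens from an amine borane to a carbonyl group.

What does the amine borane carry at its reacting atoms? N9 is bonded to B3, and the drawing gives N9 a positive formal charge and B3 a negative one. N9 bears two hydrogens, of which H9 is the one that moves, and a benzyl group: a methylene next to N9, joined to a phenyl ring. B3 bears three hydrogens, of which H3 is the one that moves. H3 and H9 therefore sit on neighbouring atoms, one on boron and one on nitrogen.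

What does the carbonyl partner carry? This molecule is acetaldehyde. Its carbon C1 is doubly bonded to O4, and C1 bears a methyl group and one hydrogen. O4 bears nothing else. The two atoms that take up hydrogen, C1 and O4, are neighbours as well.

Which bonds break? There are two, H9-N9 and B3-H3. Nitrogen gives up H9, and boron gives up H3.

Which bonds form? There are two here as well, H9-O4 and H3-C1. The hydrogen from nitrogen ends on oxygen, and the hydrogen from boron ends on carbon. In the same step, C1-O4 drops to a single bond.

What stands at the other end of the path? One product is ethanol, `C[CH2:1][OH:4]`. Its C1 bears the methyl group, its original hydrogen, the former H3 and O4, and its O4 bears the former H9 as a hydroxyl hydrogen. The other product is `[BH2:3][NH:9]Cc1ccccc1`. Its N9 keeps the benzyl group and one hydrogen, its B3 keeps two hydrogens, and N9 and B3 remain joined. Both molecules at this end are drawn uncharged.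

Energies are electronic, at B3LYP-D3(BJ)/def2-SVP in the gas phase, counted from the complex of the two partners; how far a bond has come means the share made of its change in Wiberg bond order between the path's two ends. This step's barrier is 11.9 kcal/mol and its reaction energy -13.4 kcal/mol. At the saddle point H9-O4 measures 1.35 Å (bond order 0.30), H3-C1 measures 1.36 Å (bond order 0.45), H9-N9 measures 1.15 Å (bond order 0.59) and B3-H3 measures 1.38 Å (bond order 0.49).

40%: so far, on the mean, the four forming and breaking bonds have come at the saddle point; over 97 steps of the class, computed alike, the median is 38%, and the middle eight tenths run from 35% to 41%: this step lies at the upper edge of that span, within a point of its end. Up to a reaction energy of -15.3 kcal/mol, their median, these steps make up the more downhill half, with saddle points at a median of 38%; the other half at 39%: within a point of each other: in this class the two halves do not part; this step is of the less downhill half. Three classes, computed alike and ordered by their median reaction energies, each with that median and, behind it, the median of how far the bonds have come at its saddle points: 120 steps of the kind an epoxidation of an alkene by a peracid (the Prilezhaev reaction): -52.6 kcal/mol, 28%; this step's own class, 97 steps: -15.3 kcal/mol, 38%; 34 steps of the kind a Nazarov cyclisation: -2.8 kcal/mol, 45%. In this step's class the bonds have come within 3 points of the class's median in eight of ten or more of the steps: so much to allow for on a next step of the class.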